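Student: What does this step do to its atoms, and how far apart do its barriers lie when it is computed in two ways?

Tutor: Begin with the groups on and next to the reacting atoms in `N#CC[CH:7]=[CH2:4].O=[N+]([O-])c1cccc([C:8](=[O:1])[O:2][OH:6])c1>>N#CC[C@H:7]1[CH2:4][O:6]1.O=[N+]([O-])c1cccc([C:8]([OH:1])=[O:2])c1`. As drawn, from left to right, this step is an epoxidation of an alkene by a peracid (the Prilezhaev reaction). The alkene `[CH2:4]=[CH:7]CC#N` has its double bond between C4 and C7. C4 is a methylene end, with two hydrogens and no other group. C7 bears one hydrogen and a methylene carbon, and that methylene carbon carries the cyano group, which places the cyano group one carbon away from C7. The peracid `[O:1]=[C:8]([O:2][OH:6])c1cccc([N+](=O)[O-])c1` holds a chain that runs from C8 through O2 and O6 to H6. C8 also carries O1 as its carbonyl oxygen and is bonded to a benzene ring, and that ring has a nitro group meta to C8. The outer oxygen of the chain, O6, is the atom that passes to the alkene, and H6 stands on it.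

Now the changes, bond by bond. C4-O6 forms, C7-O6 forms and H6-O1 forms. O6-H6 breaks and O6-O2 breaks. C4-C7 drops to a single bond. C8-O1 drops to a single bond, and O2-C8 rises to a double bond.

New in `N#CC[C@H:7]1[CH2:4][O:6]1` is a ring of three atoms, two carbons and one oxygen. C4 now bears O6 and its two hydrogens, and C7 bears O6, its hydrogen and the chain with the cyano group. In `[O:2]=[C:8]([OH:1])c1cccc([N+](=O)[O-])c1`, C8 bears a hydroxyl group, made of O1 and the former H6, and O2 is its carbonyl oxygen.

Barriers from the separated molecules, in electronic energy, in the gas phase, on geometries optimised at B3LYP-D3(BJ)/def2-SVP. The barrier of this step: 16.7 kcal/mol at B3LYP/def2-SVP; 13.5 kcal/mol at B3LYP-D3(BJ)/def2-SVP; the move, -3.2 kcal/mol. The 149 steps of its class computed alike show -4.3 kcal/mol in the median for that change, eight of ten between -5.4 kcal/mol and -3.5 kcal/mol: this step lies over the upper end of that span. Add the class's median to a barrier at B3LYP/def2-SVP: in eight of ten or more of these steps the sum lay within 1.1 kcal/mol of the barrier at B3LYP-D3(BJ)/def2-SVP; on a next step of the class allow for as much. On this step itself 16.7 kcal/mol with the median added gives 12.4 kcal/mol, 1.1 kcal/mol from the 13.5 kcal/mol at B3LYP-D3(BJ)/def2-SVP: within that allowance.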